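`C[C:9](=[O:4])[C:6](c1ccccn1)=[C:5]=[O:7].C[C:8]#[CH:2]>>C[c:9]1[o:4][cH:2][c:8](C)[c:5](=[O:7])[c:6]1-c1ccccn1`

`COC(OC)[C:6](=[C:5]=[O:7])[C:9](C)=[O:4].C[C:8]#[CH:2]>>COC(OC)[c:6]1[c:5](=[O:7])[c:8](C)[cH:2][o:4][c:9]1C`

Read from left to right, both reactions drawn here are of one class: each is a [4+2] cycloaddition of an alpha-oxoketene with an alkyne to a 4H-pyran-4-one.

Both reactions share one framework and one partner. In each, the oxoketene carries an acetyl group and a ketene unit on one carbon: C6 is bonded to the acetyl carbon C9, which holds O4 and a methyl group, and doubly bonded to C5, which is doubly bonded to O7. The partner is propyne, whose triple bond joins C8, bearing a methyl group, to the terminal C2, bearing a hydrogen. In both the 2-pyridyl member and the dimethoxymethyl member, two new bonds form: O4-C2 and C5-C8. As drawn, no bond breaks. O4-C9 drops to a single bond, C6-C5 drops to a single bond, C2-C8 drops to a double bond, and C9-C6 rises to a double bond. The one group that is changed stands on C6: a pyridine ring joined through the carbon next to its nitrogen in the 2-pyridyl member, and a carbon bearing two methoxy groups and a hydrogen in the dimethoxymethyl member. C6 forms neither new bond; it lies next to C5, one end of C5-C8, and next to C9, whose bonds change order. Each product is a pyranone. Its ring has six atoms, one of them oxygen. In the ring, O4 sits between C9 and C2, C5 holds O7 as a carbonyl group, and the changed group stands on C6, between C5 and C9.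

Two barriers that lie 1.0 kcal/mol or less apart count as too close to call; the zero of both barriers is the separated molecules; each structure is optimised at B3LYP-D3(BJ)/def2-SVP, and the harmonic frequencies are computed on it at the same level; all barriers here come from one level, B3LYP-D3(BJ)/def2-SVP, in the gas phase; the zero-point-corrected energy is the electronic energy plus the zero-point energy of the harmonic vibrations.

The 2-pyridyl member's barrier stands at 21.1 kcal/mol and the dimethoxymethyl member's at 17.9 kcal/mol in electronic energy: the two lie 3.2 kcal/mol apart, and the dimethoxymethyl member has the lower barrier.

In the zero-point-corrected energy the barrier is 22.3 kcal/mol for the 2-pyridyl member and 19.2 kcal/mol for the dimethoxymethyl member: the dimethoxymethyl member has the lower one, by 3.1 kcal/mol.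

With the change of the kind of energy the 2-pyridyl member's barrier moves by +1.2 kcal/mol and the dimethoxymethyl member's by +1.3 kcal/mol; the gap between the two, counted as the dimethoxymethyl member's barrier less the 2-pyridyl member's, changes from -3.2 kcal/mol to -3.1 kcal/mol, by 0.1 kcal/mol.

Among 299 counted pairs that 216 reactions of the class form, by size, the median move is 1.0 kcal/mol for a barrier and 0.1 kcal/mol for a gap, and eight gaps of ten move by 0.2 kcal/mol or less; the order that is called in electronic energy, in 196 pairs, stands in the zero-point-corrected energy in 194, is turned round in none and is too close to call in 2; this pair is one of those counted.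

When a further pair of the class is taken up, what the gap is in electronic energy serves as the estimate in the zero-point-corrected energy, and 0.2 kcal/mol is what eight of ten keep within; a barrier by itself moves by 1.0 kcal/mol in the median, at least twice as far as a gap (0.1 kcal/mol); none of these numbers says how accurate the harmonic treatment is.

Here the gap moves by 0.1 kcal/mol and so lies within the 0.2 kcal/mol that eight of ten keep; and the order stands: the lower barrier is the dimethoxymethyl member's in electronic energy and in the zero-point-corrected energy.

How often such an estimate holds was counted on some computed cases of the class; for further cases it may hold less often.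

Outside that comparison, on the same geometries, the more reliable ωB97M-V/def2-TZVP gives electronic barriers of 28.0 kcal/mol for the 2-pyridyl member and 25.5 kcal/mol for the dimethoxymethyl member.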